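`C[Si](C)(C)C[C@@H:3]1[CH:1]=[CH:2][CH2:9][O:5][C:4]1=O`

A trimethylsilylmethyl group on C3 and a ring carbonyl carbon, C4, stand side by side in the reaction as drawn: `C[Si](C)(C)C[C@@H:3]1[CH:1]=[CH:2][CH2:9][O:5][C:4]1=O>>C[Si](C)(C)C/[CH:3]=[CH:1]\[CH:2]=[CH2:9].O=[C:4]=[O:5]`. As drawn, from left to right, this step is a retro-hetero-Diels-Alder loss of carbon dioxide from a 3,6-dihydro-2-pyranone to a diene. The reactant `C[Si](C)(C)C[C@@H:3]1[CH:1]=[CH:2][CH2:9][O:5][C:4]1=O` is a six-membered cyclic ester, and its ring runs C3, C1, C2, C9, O5, C4 and back to C3. C4 is the carbonyl carbon of the ester: it bears one exocyclic oxygen, which carries no label, and the ring oxygen O5. C3 is the stereocentre of the molecule; it bears one hydrogen and the methylene group that links it to the silicon atom with its three methyl groups. This silicon atom lies outside the ring, one carbon away from C3. C1 and C2 each bear one hydrogen and share the ring's carbon-carbon double bond, with C3 attached to C1 and C9 attached to C2. C9 is a methylene carbon bonded to O5. Two bonds of the ring break: C3-C4, between the ring carbon and the carbonyl carbon, and C9-O5, between the methylene carbon and the ring oxygen. C3-C1 rises to a double bond, C2-C9 rises to a double bond, and C1-C2 drops to a single bond. O5-C4 rises to a double bond. The products hold no ring. One product is carbon dioxide, `O=[C:4]=[O:5]`, made of C4 and its two oxygens, O5 among them. The other is the open-chain diene `[CH2:9]=[CH:2]/[CH:1]=[CH:3]\C[Si](C)(C)C`, with a terminal methylene at C9 and with the silylmethyl group and C2 drawn cis across the C3-C1 double bond. Gas phase, electronic energies, barriers from the reactant at its lowest located minimum; the geometries come from B3LYP-D3(BJ)/def2-SVP. At B3LYP-D3(BJ)/def2-SVP this step's barrier is 44.3 kcal/mol, at ωB97M-V/def2-TZVP 49.6 kcal/mol: a move by +5.3 kcal/mol. Its class, 476 steps computed alike, has a median of +5.8 kcal/mol for that change, with eight of ten from +4.9 kcal/mol to +7.3 kcal/mol: this step lies inside that span. A next step of this class computed alike: its barrier at B3LYP-D3(BJ)/def2-SVP plus the class's median, give or take 1.5 kcal/mol, is what to expect at ωB97M-V/def2-TZVP: it held in eight of ten or more of these steps. Held against this step: the sum, 50.1 kcal/mol, lies 0.5 kcal/mol from the barrier at ωB97M-V/def2-TZVP, 49.6 kcal/mol: inside the allowance.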